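Which groups sit on the reacting atoms of this step, `Clc1ccc([C@@:6]23[CH:2]=[CH:7][C@@H:9]([CH:8]=[CH:4]2)[CH2:5][CH2:10]3)cc1>>Clc1ccc(-[c:6]2[cH:2][cH:7][cH:9][cH:8][cH:4]2)cc1.[CH2:5]=[CH2:10]`?

As drawn, from left to right, this step is a retro-Diels-Alder loss of an alkene from a bicyclooctadiene to an arene.

C6 is a bridgehead carbon and bears the para-chlorophenyl group. Its partners in the cage are C2, C4 and C10, and it carries no hydrogen. C9, the other bridgehead, bears one hydrogen and is joined to C7, C8 and C5. Three bridges link C6 and C9: C2 and C7 joined by a double bond, C4 and C8 joined by a double bond, and C5 and C10 joined by a single bond. C2, C4, C7 and C8 each carry one hydrogen, while C5 and C10 each carry two.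

Which bonds break? Two do, C6-C10 and C9-C5, the single bonds that tie the saturated bridge to the bridgeheads.

What becomes of the two carbons of that bridge? C5-C10 rises to a double bond, and C5 and C10 leave as ethene.

What becomes of the other six cage carbons? C6, C2, C7, C9, C8 and C4 form the new benzene ring of a chlorobiphenyl, in which C6 is the carbon joined to the para-chlorophenyl group. C6-C2, C6-C4, C7-C9 and C9-C8, drawn single in the reactant, gain double-bond character. C2-C7 and C8-C4, drawn double in the reactant, become ring bonds of the arene.

The structures are the gas-phase ones throughout, and a solvent model is laid on them in single-point calculations; a barrier is counted from the reactant at its lowest located minimum; every barrier here is an electronic energy at B3LYP-D3(BJ)/def2-SVP. This step has a barrier of 26.4 kcal/mol in the gas phase and one of 25.7 kcal/mol in a conductor-like polarizable continuum model of acetonitrile; that makes a shift of -0.7 kcal/mol. Looking at all 158 counted steps of this class, the median of the shifts is -0.7 kcal/mol, and -1.2 kcal/mol to -0.1 kcal/mol is the span of eight in ten; this step is one of the counted; it lies within that span. Turning to a further step of this class, the barrier in the gas phase less 0.7 kcal/mol serves as the estimate of the one in the conductor-like model of acetonitrile, plus or minus 0.6 kcal/mol, the span's greatest distance from the median; the margin is as wide as the shift scatters in the class and says nothing of a model's accuracy; the margin of this class is larger than half of its median shift (0.6 kcal/mol against 0.7 kcal/mol): in eight of ten counted steps the barrier shifts the same way, by -1.2 kcal/mol at one end and -0.1 kcal/mol at the other. For the step at hand, 26.4 kcal/mol less 0.7 kcal/mol gives 25.7 kcal/mol, the very value computed in the conductor-like model of acetonitrile, to the tenth; without the 0.7 kcal/mol of the rule the gap is 0.7 kcal/mol. This step's gas-phase barrier is better taken from ωB97M-V/def2-TZVP, which on the same geometries gives 33.8 kcal/mol.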